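`C=[CH:6]/[N:9]=[C:1](/O)[NH:4]O`

Notes to self on the ring where the bonds change: at the saddle point the reacting atoms C1, N4, C6 and N9 form a ring of four atoms. The whole step is `C=[CH:6]/[N:9]=[C:1](/O)[NH:4]O>>O[C:1]#[N:9].C=[CH:6][NH:4]O`.

Reading the reactant `C=[CH:6]/[N:9]=[C:1](/O)[NH:4]O` as drawn: C1 carries a hydroxyl group, is doubly bonded to N9 and singly bonded to N4. N4 carries a hydrogen and a hydroxyl group of its own. N9 is bonded to C6, the inner carbon of the vinyl group. In the products the vinyl group sits on N4, giving `C=[CH:6][NH:4]O`, and C1 with N9 leaves as `O[C:1]#[N:9]`.

Bond by bond, then. N4-C6 forms. C6-N9 breaks. N4-C1 breaks. C1-N9, drawn double in the reactant, is drawn triple in the product. In effect the vinyl carbon C6 is handed from N9 to N4 while the piece between them is cut out.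

Questions to keep open. How high is the saddle point of this four-atom exchange? What does the number look like once the same structures are taken to another level? What does the dispersion term do to it?

Convention before any energy: the level is B3LYP-D3(BJ)/def2-SVP in the gas phase and the energies are given in electronic energy, unless something else is named; a barrier is counted from the minimum at the reactant end of the path. The saddle point and the minima on both sides were optimised there; the other levels are single points on those structures.

Shifts come ahead of the barriers. On the dispersion term, at B3LYP-D3(BJ)/def2-SVP, in electronic energy, the D3(BJ) dispersion term moves the barrier, counted from the minimum at the reactant end of the path, by 0.2 kcal/mol, which counts as about the same. Next the other single-point level: in electronic energy in the gas phase, the change from B3LYP-D3(BJ)/def2-SVP to M06-2X/def2-TZVP//B3LYP-D3(BJ)/def2-SVP lowers the barrier, counted from the minimum at the reactant end of the path, by 1.6 kcal/mol.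

Now the barriers themselves: keeping the structures of the saddle point and of the minima on both sides as B3LYP-D3(BJ)/def2-SVP gave them, the barrier in electronic energy above the minimum at the reactant end of the path in the gas phase is 84.8 kcal/mol at B3LYP-D3(BJ)/def2-SVP, 85.0 kcal/mol at B3LYP/def2-SVP and 83.2 kcal/mol at M06-2X/def2-TZVP.

Reaction energies, kept apart from the barriers. At the geometry's own level the computed value is a reaction energy of 14.6 kcal/mol in electronic energy between the minima at the two ends of the path at B3LYP-D3(BJ)/def2-SVP in the gas phase. Leaving the dispersion term out gives a reaction energy of 13.5 kcal/mol in electronic energy between the minima at the two ends of the path at B3LYP/def2-SVP//B3LYP-D3(BJ)/def2-SVP in the gas phase. The remaining single point gives a reaction energy of 12.2 kcal/mol in electronic energy between the minima at the two ends of the path at M06-2X/def2-TZVP//B3LYP-D3(BJ)/def2-SVP in the gas phase.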